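On the board we have the drawn structures: `s1cc(c2ccccc21)/C=N/NC[C@H:9]1C[C@@H](C(O)=O)CNC1.C1(=O)[N:6]([O:2])C(=O)c2c1cccc2>>C(N/N=C/c1csc2ccccc12)[C:9]1C[C@H](CNC1)C(=O)O.[OH:2][N:6]1C(c2c(C1=O)cccc2)=O`. The substrate is built on a six-membered ring with one nitrogen, and a carboxylic acid stands on one of the ring carbons. C9 is another ring carbon, one methylene group away from the ring nitrogen. It bears H9 and a side chain that ends in a benzothiophene. The phthalimide oxyl has its unpaired electron drawn on O2, and O2 is bonded to N6, which stands between two carbonyl groups. On the right of the arrow, C9 has lost H9 and O2 carries it. C9-H9 breaks and H9-O2 forms.

The reaction is a hydrogen atom transfer to the phthalimide N-oxyl radical.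

The forecaster had the drawings, the changing bonds, the method and what was asked, and no number. The forecaster judged C9 an unactivated tertiary centre with no lone pair or pi system directly beside it. It expected the carbon radical to gain only slight help from its alkyl surroundings. The forecaster thought the new oxygen-hydrogen bond weaker than a tertiary carbon-hydrogen bond, and it concluded that the step should be uphill. The forecaster argued that polar effects should help somewhat, with the electrophilic oxyl drawing charge from the substrate. The forecaster assumed that the two partners would begin bound to each other through several parts of the molecules. It expected some of that binding to be lost in a nearly linear transfer, and that loss should raise the barrier. The forecaster reasoned that an uphill step should have a somewhat late transition state, with H9 nearer the oxygen than the carbon.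

Now the calculation: the measure is gas-phase electronic energy, from the partners' complex. Energies and structures rest on OrbMol v2, which is a neural network potential. The potential imitates ωB97M-V/def2-TZVPD. A small network taught on related steps at the potential's target DFT level corrected each electronic energy.

How high is this step? The computation yields a 22.6 kcal/mol barrier. The blind forecast of 17.0 kcal/mol for the barrier lies 5.6 kcal/mol under the calculated value. Next on the board goes a reaction energy that comes to 14.0 kcal/mol, from start to end of the path, the products lying together as one complex. The start is one located arrangement of the partners, in one conformer, which need not be the lowest.

Then we turn to the geometry. Across the oxyl we read N6-O2 at 1.25 Å at the path's start, N6-O2 at 1.33 Å in the transition structure and N6-O2 at 1.36 Å at the path's product end. At C9 the reactant has C9-H9 of length 1.09 Å at the reactant end of the path, and the saddle point has a C9-H9 distance of 1.31 Å in the transition structure. The forecast of 1.33 Å for C9-H9 is 0.02 Å longer than the calculated value. Over at O2 the product has H9-O2 of length 0.98 Å at the end of the path, and the saddle point shows H9-O2 at 1.23 Å at the saddle point. The forecast of 1.19 Å for H9-O2 is 0.04 Å shorter than the calculated value. Zero-point energy is left out of the electronic energies, while a hydrogen moves in this step.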